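Question: what changes, bond by bond, in the step `C[C:7]#[C:6]C.C1CC1[S:8][OH:5]>>C/[CH:7]=[C:6](\C)[S@@:8](C1CC1)=[O:5]`, and what does it cost in energy?

The two alkyne carbons, C6 and C7, each bear one methyl group and share the triple bond. S8 carries a cyclopropyl group and O5, and O5 carries H5, the one hydrogen on oxygen. The step drawn here, read from left to right, is a syn addition of a sulfenic acid to an alkyne over five centres, giving the vinyl sulfoxide. Partner A is `C[C:7]#[C:6]C`, which bears C6 and C7, and partner B is `[OH:5][S:8]C1CC1`, which bears H5, O5 and S8. From the drawing, C7-H5 and C6-S8 form and O5-H5 breaks. The triple bond C7-C6 appears as a double bond in the product, and so does the single bond S8-O5.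

Three questions are open. How far has each of these bonds come at the transition state? Do the departure of H5 from O5 and its arrival on C7 run in concert? Which partner gives up electrons?

By bond order is meant the Wiberg bond order in the IAO basis, by charge the IAO charge, at B3LYP-D3(BJ)/def2-SVP. The optimised transition state has lengths of 1.42 Å for C7-H5 and 2.38 Å for C6-S8 and 1.19 Å for O5-H5 at the transition state. In terms of progress, C7-H5 has covered 40% of the way to its product bond order, C6-S8 has covered 44% of the way to its product bond order, and O5-H5 has covered 41% of the way to its product bond order. Between the two alkyne carbons stands a bond order of 2.28 for C7-C6. For the hydrogen in transit, O5-H5 and C7-H5 are about equally far along at the transition state, and along the path O5-H5 and C7-H5 change together. The optimised structure carries a synchronicity of 0.98 at the transition state. This is a central transition state, and the path runs in one stage.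

Now the flow of electrons. Partner B has given up 0.12 e of charge at the transition state, and partner A has taken up 0.12 e of charge at the transition state. On the sulfur atom, the calculation pairs S8 with a charge of 0.33 e at the reactant end of the path with S8 with a charge of 0.61 e at the transition state.

How high is the barrier? Here the level is PBE0-D3(BJ)/def2-SVP//B3LYP-D3(BJ)/def2-SVP in the gas phase, energies are told in electronic energy and a barrier is measured from the separated molecules, save where something else is named. The calculation arrives at a barrier that comes to 9.8 kcal/mol in electronic energy above the separated molecules at PBE0-D3(BJ)/def2-SVP//B3LYP-D3(BJ)/def2-SVP in the gas phase.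

What does it cost to bend each partner into shape? The electronic distortion energy of partner A at B3LYP-D3(BJ)/def2-SVP in the gas phase, 20.5 kcal/mol, is smaller than that of partner B, 23.0 kcal/mol. Against this distortion stands an electronic interaction energy of -31.4 kcal/mol between the two distorted partners at the transition state at B3LYP-D3(BJ)/def2-SVP in the gas phase.

Where does the step end? The vinyl sulfoxide lies at the close of the path, with a reaction energy of -28.3 kcal/mol in electronic energy between the separate, relaxed molecules of the two sides at PBE0-D3(BJ)/def2-SVP//B3LYP-D3(BJ)/def2-SVP in the gas phase. With the geometries unchanged, a better level, ωB97M-V/def2-TZVP, gives this step a barrier of 17.8 kcal/mol.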